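Let us put the reactant on the board, `C/C=N\N[C:5]1(O)[O:6][NH:9]1`, and read what hangs on the reacting atoms. C5, O6 and N9 are joined to one another in a small ring of three atoms as drawn. C5 carries two further groups: a hydroxyl group and the nitrogen of a hydrazone chain that ends in an ethylidene unit. N9 bears one hydrogen, and O6 has only its two ring neighbours.

Now the product, `[H]/[O+]=[C:5](\N/N=C\C)[NH:9][O-:6]`. N9 is still attached to both C5 and O6, and the ring is gone. The one bond as drawn that goes is C5-O6, which breaks. O6 ends up with a formal negative charge on N9, and the hydroxyl oxygen is drawn with a formal positive charge and a double bond to C5. At the saddle point the reacting atoms form a ring of three atoms.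

So we have a single bond opening, and the questions are plain. How high is the climb to that saddle point? And how does the number move when we keep the structures and change the level?

Before any energy goes on the board we fix our convention: the level is B3LYP-D3(BJ)/def2-SVP in the gas phase and the energies are given in electronic energy, unless something else is named; a barrier is counted from the minimum at the reactant end of the path.

For the geometry's own level we write down a barrier of 26.7 kcal/mol in electronic energy above the minimum at the reactant end of the path at B3LYP-D3(BJ)/def2-SVP in the gas phase. Across the whole step the same level gives a reaction energy in electronic energy between the minima at the two ends of the path at B3LYP-D3(BJ)/def2-SVP in the gas phase that comes to -11.5 kcal/mol.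

Next we go through the others, one after another. The first one yields a barrier of 31.9 kcal/mol in electronic energy above the minimum at the reactant end of the path at M06-2X/def2-TZVP//B3LYP-D3(BJ)/def2-SVP in the gas phase. As for the difference, set against B3LYP-D3(BJ)/def2-SVP, M06-2X/def2-TZVP//B3LYP-D3(BJ)/def2-SVP raises the barrier, counted from the minimum at the reactant end of the path, by 5.2 kcal/mol, both in electronic energy in the gas phase. Between the two ends of the path we find a reaction energy in electronic energy between the minima at the two ends of the path at M06-2X/def2-TZVP//B3LYP-D3(BJ)/def2-SVP in the gas phase that comes to -7.0 kcal/mol.

The remaining level comes out with a barrier of 29.8 kcal/mol in electronic energy above the minimum at the reactant end of the path at ωB97M-V/def2-TZVP//B3LYP-D3(BJ)/def2-SVP in the gas phase. Here, set against B3LYP-D3(BJ)/def2-SVP, ωB97M-V/def2-TZVP//B3LYP-D3(BJ)/def2-SVP raises the barrier, counted from the minimum at the reactant end of the path, by 3.0 kcal/mol, both in electronic energy in the gas phase. For the ring opening as a whole we note a reaction energy in electronic energy between the minima at the two ends of the path at ωB97M-V/def2-TZVP//B3LYP-D3(BJ)/def2-SVP in the gas phase that comes to -6.0 kcal/mol.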